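Notes to self, starting at the reacting atoms. In the ylide `C/[N+:8]([CH2-:3])=[CH:7]/[C:4](C)=O`, C7 carries one hydrogen and an acetyl group, attached through C4; N8 carries a methyl group and the formal plus charge; C3 is a methylene end with the formal minus charge. In the alkyne `COCC[C:2]#[CH:1]`, C1 is the terminal carbon with its hydrogen, and C2 carries a two-carbon chain ending in a methoxy group. The product is `COCC[C:2]1=[CH:1][CH2:3][N:8](C)[C@H:7]1[C:4](C)=O`.

The step drawn here, read from left to right, is a 1,3-dipolar cycloaddition of an azomethine ylide to an alkyne.

Two bonds form, C7-C2 and C3-C1. The acetyl-bearing C7 joins the chain-bearing alkyne carbon C2, and the methylene end C3 joins the terminal carbon C1. New in the product is a five-membered ring of C1, C2, C7, N8 and C3, with no formal charge left on N8 or C3. C2-C1 is a triple bond in the alkyne and a double bond in the ring; N8-C7 is a double bond in the ylide and a single bond in the ring. C7 is now a stereocentre, drawn as one configuration, bonded to C2, N8, C4 and its hydrogen.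

The geometries come from B3LYP-D3(BJ)/def2-SVP; the barriers, electronic energies in the gas phase, count from the separated molecules.

The barrier of this step: 8.5 kcal/mol at M06-2X/def2-TZVP; 7.9 kcal/mol at ωB97M-V/def2-TZVP; the move, -0.6 kcal/mol.

The median move among 209 steps of its class computed alike is -0.7 kcal/mol; the middle eight tenths reach from -1.1 kcal/mol to -0.4 kcal/mol: this step lies inside that span.

For a next step of this class computed alike, add the class's median to its barrier at M06-2X/def2-TZVP and allow 0.4 kcal/mol either way for the barrier at ωB97M-V/def2-TZVP: of the steps counted, eight of ten or more bear that out.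

Taken as it is, this step's barrier at M06-2X/def2-TZVP misses the one at ωB97M-V/def2-TZVP by 0.6 kcal/mol; once the median is added the distance is 0.1 kcal/mol (the sum: 7.8 kcal/mol): within the allowance.

This step is one of the 209 steps counted.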